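The first thought on seeing `CCOC(=O)c1cnc2c(OC)cccc2c1-c1ccc(-c2cc[cH:4][cH:9][c:6]2OCC)nc1.[CH3:2]>>CCOC(=O)c1cnc2c(OC)cccc2c1-c1ccc(C2=CC=[CH:4][C@@H:9]([CH3:2])[C:6]2OCC)nc1` goes to a small radical meeting one carbon of a ring. As drawn, the step is an addition of a small carbon radical to a carbon of a six-membered aromatic ring. In the substrate, C9 carries a hydrogen and is bonded to C4 and C6, and C6 carries the ethoxy group. In the product, C9 holds the methyl carbon C2 as well as its hydrogen, and the unpaired electron is drawn on C6. The one bond that forms is C9-C2, while C9-C6 and C4-C9 each drop to a single bond.

The forecaster reasoned that a radical so small and so nearly neutral in polarity would behave much as it would toward an unsubstituted benzene ring. It thought that the ethoxy group on C6 would give the developing radical slight stabilisation. The forecaster judged that the nearness of that group to C9 would offset part of this benefit. It assumed that the pyridyl substituent would exert only a small effect, and it argued that the remote quinoline ester portion would matter even less for so small a partner. The forecaster concluded that the barrier would lie slightly below that of plain benzene or equal to it. The forecaster reasoned that the transition state would be early, and it inferred that the forming bond would remain long.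

For the energies that come next, numbers mean electronic energy, gas phase, with barriers from the separated molecules, where nothing else is named. The source of geometries and energies is the neural network potential OrbMol v2.

For the whole step the calculation arrives at a -15.5 kcal/mol reaction energy between the separate, relaxed molecules of the two sides. The substrate and the methyl radical meet a barrier that comes to 8.9 kcal/mol, and the blind forecast of 8.0 kcal/mol for the barrier turned out 0.9 kcal/mol too low. Only one starting conformer was followed.

The geometry comes next, beginning with the two ring bonds at the attacked carbon. One of them appears as C9-C6 at 1.39 Å at the reactant end of the path, C9-C6 at 1.42 Å at the transition state and C9-C6 at 1.50 Å at the product end of the path. On the other side of C9 the optimised structures have C4-C9 at 1.39 Å at the reactant end of the path, C4-C9 at 1.41 Å at the transition state and C4-C9 at 1.50 Å at the product end of the path. The new bond appears with C9-C2 at 1.55 Å at the product end of the path. There remains C9-C2 at 2.17 Å at the transition state, and the forecast of 2.27 Å for C9-C2 turned out 0.10 Å too long. The potential's training target was ωB97M-V/def2-TZVPD, which it reproduces approximately. A fit to DFT on like steps raised the energy of the separated reactants by four tenths of a kcal/mol.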